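The bonds to be made and broken go by the atom labels of this scheme: `CC[N+:4](=[CH2:8])[O-:1].COC(=O)[C:5](C(F)(F)F)=[O:3]>>CC[N:4]1[CH2:8][O:3][C@@:5](C(=O)OC)(C(F)(F)F)[O:1]1`. The step drawn here, read from left to right, is a 1,3-dipolar cycloaddition of a nitrone to a carbonyl group.

On the left stands the nitrone `[CH2:8]=[N+:4]([O-:1])CC`. Its C8 is a methylene end, doubly bonded to N4; N4 carries the ethyl group and a formal positive charge, and O1, bonded to N4, carries the formal negative charge. Its partner `COC(=O)[C:5](=[O:3])C(F)(F)F` is a methyl ester with a ketone carbon, C5, right beside the ester carbonyl. C5 has a double bond to O3 and bears the trifluoromethyl group as well as the methoxycarbonyl group. On the right stands a single molecule, `CCN1CO[C@@](C(=O)OC)(C(F)(F)F)O1`, with a five-membered ring and no formal charges.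

Two new bonds are needed. C8-O3 forms between the methylene carbon of the nitrone and the carbonyl oxygen of its partner. O1-C5 forms between the oxygen of the nitrone and the carbonyl carbon. No bond is gone outright: C8-N4 drops to a single bond, and O3-C5 drops to a single bond. In the product, C8 keeps its two hydrogens and stands between N4 and O3. C5 now has four different groups around it: O1, O3, the trifluoromethyl group and the methoxycarbonyl group. The product is drawn as one stereoisomer at that carbon.

The comparison is of electronic energies in the gas phase; one set of geometries, optimised at B3LYP-D3(BJ)/def2-SVP, serves both levels; by reaction energy is meant the difference between the separate, relaxed molecules of the two sides. The reaction energy of this step is -19.3 kcal/mol at B3LYP/def2-SVP, -26.1 kcal/mol at B3LYP-D3(BJ)/def2-SVP: the reaction energy shifts by -6.8 kcal/mol. Among the 36 steps counted for this class, the median shift is -6.6 kcal/mol, with eight of ten between -7.4 kcal/mol and -5.2 kcal/mol; this step, one of those counted, lies inside that span. For a further step of this class, the class's rule gives its reaction energy at B3LYP-D3(BJ)/def2-SVP as the one at B3LYP/def2-SVP less 6.6 kcal/mol, usually to within 1.4 kcal/mol, that span's farthest reach from its median; that margin is on the change of level alone. This step by the rule: -19.3 kcal/mol less 6.6 kcal/mol comes to -25.9 kcal/mol, against -26.1 kcal/mol at B3LYP-D3(BJ)/def2-SVP, a gap of 0.2 kcal/mol, inside the margin.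

How often such an estimate holds was counted on some computed cases of the class; for further cases it may hold less often.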